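The question is which bonds change in `[CH:6]#[N+:7][NH-:8].C[Si](C)(C)C[C:1]#[CH:3]>>C[Si](C)(C)C[c:1]1[cH:6][n:7][nH:8][cH:3]1` and how high the barrier of this step is. The alkyne `[CH:3]#[C:1]C[Si](C)(C)C` has two different ends: C1 bears a methylene group, and that methylene carbon is bonded to the silicon of a trimethylsilyl group, while C3 is the terminal carbon and bears one hydrogen. The methylene carbon stands between C1 and the silicon, and the bonds of this group stay as drawn on both sides. The other reactant, `[CH:6]#[N+:7][NH-:8]`, is a chain of three atoms. C6 bears one hydrogen and is joined to N7 by a triple bond; N7 bears a formal positive charge and no hydrogen; N8 bears a formal negative charge and one hydrogen. The ends of this chain are C6 and N8, and N7 stands between them. The product `C[Si](C)(C)C[c:1]1[cH:6][n:7][nH:8][cH:3]1` shows how the two molecules meet: C6 is bonded to C1 and N8 is bonded to C3, so C6-C1 and N8-C3 are the two bonds that form. The substituted alkyne carbon thus pairs with the carbon end of the chain, and the terminal alkyne carbon pairs with the nitrogen end. Read around the product, the ring runs C1, C6, N7, N8, C3 and back to C1, five atoms in all. The methylene group with its silicon stays on C1, C6 and C3 each keep their hydrogen, and N8 keeps its hydrogen. The formal charges on N7 and N8 are gone in the product, which is neutral at every atom as drawn. The triple bonds C6-N7 and C1-C3 both become bonds of this ring. At the saddle point the reacting atoms C1, C6, N7, N8 and C3 form a ring of five atoms.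

Each number in a solvent rests on single points at the gas-phase geometries, in electronic energy at B3LYP-D3(BJ)/def2-SVP, and is set against the gas phase; the barrier is counted from the complex of the two partners; up to 0.5 kcal/mol counts as about the same. The calculation finds a barrier of 15.5 kcal/mol in the gas phase. The conductor-like model lowers the barrier by 0.3 kcal/mol in acetonitrile and lowers it by 0.1 kcal/mol in toluene: both count as about the same as in the gas phase. SMD lowers the barrier by 0.9 kcal/mol in acetonitrile and lowers it by 0.3 kcal/mol in toluene: the second counts as about the same as in the gas phase. For acetonitrile SMD leaves the barrier 0.6 kcal/mol below the conductor-like model's, the larger of the two gaps between the models. Charges are IAO charges. The labelled atoms are C6, N7 and N8 of the chain and C1 and C3 of the alkyne; at them C6-C1 and N8-C3 form, and the triple bonds C6-N7 and C1-C3 become ring bonds. At the transition state the labelled atoms bear 0.22 e less charge, signs aside, than at the reactant end of the path. Take 100 steps computed alike whose labelled atoms bear over 0.10 e less charge, signs aside, at the transition state: acetonitrile in the conductor-like model lowers the barrier in 31 of them, leaves it about the same in 36 and raises it in 33; this step is among the 36 with about the same barrier; in SMD acetonitrile lowers this step's barrier.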